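`N#C[C@H:3]1[C:2](=O)[CH:6]=[C:8]1Oc1ccccc1`

A cyano group and a hydrogen sit on C3, a phenoxy group sits on C8, a carbonyl oxygen sits on C2 and a hydrogen sits on C6 in the reaction `N#C[C@H:3]1[C:2](=O)[CH:6]=[C:8]1Oc1ccccc1>>N#C/[CH:3]=[C:8](\Oc1ccccc1)[CH:6]=[C:2]=O`. The step drawn here, read from left to right, is an electrocyclic ring opening of a cyclobutenone to a vinylketene. The reactant `N#C[C@H:3]1[C:2](=O)[CH:6]=[C:8]1Oc1ccccc1` is built on a four-membered carbocycle whose atoms run from C2 to C3, on to C8, on to C6 and back to C2. C2 is the ketone carbon of this ring, bonded to C3 and C6 and doubly bonded to its oxygen. C3 is a saturated stereocentre, joined to C2, to C8, to the carbon of the cyano group and to its hydrogen. C6 and C8 share the double bond of the four-membered ring, and the oxygen on C8 links that ring to the phenyl ring. The cyano group therefore stands on the saturated ring carbon next to the carbonyl carbon, and the phenoxy group stands on the alkene carbon next to C3. One bond breaks: C2-C3, the single bond between the carbonyl carbon and the cyano-bearing carbon. The four-membered ring opens at that point. C2-C6 rises to a double bond, C8-C3 rises to a double bond, and C6-C8 drops to a single bond. In the open-chain product `N#C/[CH:3]=[C:8](/[CH:6]=[C:2]=O)Oc1ccccc1`, C2 bears two double bonds, one to its oxygen and one to C6, and so forms the ketene end of the chain. C3 is now an alkene carbon bearing the cyano group and its hydrogen, doubly bonded to C8, which bears the phenoxy group and is singly bonded to C6. Both barriers count from the minimum at the reactant end of the path, at B3LYP-D3(BJ)/def2-SVP in the gas phase, with geometries and harmonic frequencies of that level; in this class one molecule passes through the saddle point. Vibrations keep half a quantum each even at absolute zero: the zero-point energy; its change on the way to the saddle point goes into the barrier. The barrier goes from 14.5 kcal/mol in electronic energy to 13.1 kcal/mol with zero-point energy: by -1.4 kcal/mol. 96 reactions of the class are counted: their median correction is -1.6 kcal/mol, and four of five run from -1.8 kcal/mol to -1.4 kcal/mol. A margin of 0.2 kcal/mol around the electronic barrier less 1.6 kcal/mol took in at least four in five of these reactions: keep it for a further reaction. Here: 12.9 kcal/mol with the median correction, 13.1 kcal/mol by the calculation: 0.2 kcal/mol apart, inside the margin.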